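B: In `[CH:6](/C)=[CH:8]\C(=O)OCC1C(CCC=1)=O.[CH:1]1C[CH:4]=[CH:2][CH:7]=1.C1C(NC(Nc2cc(cc(C(F)(F)F)c2)C(F)(F)F)=S)CCCC1>>O(CC1C(=O)CCC=1)C(=O)[C@@H:8]1[C@@H:4]2[CH:2]=[CH:7][C@H:1]([C@H:6]1C)C2.c1c(C(F)(F)F)cc(cc1C(F)(F)F)NC(=S)NC1CCCCC1`, which of the two new carbon-carbon bonds is the shorter at the saddle point?

A: In kind, the step is a Diels-Alder reaction of an unsaturated carbonyl compound with a thiourea beside it. Two bonds form, C6-C1 and C8-C4. C6-C8, C1-C7 and C2-C4 drop to a single bond, and C7-C2 becomes a double bond.

B: What sits on the reacting atoms?

A: C6 carries a methyl group and C8 the ester group, whose oxygen bears a methylene joined to a cyclopentenone ring. In the cyclopentadiene, a ring methylene joins C1 and C4.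

B: And the aryl cyclohexyl thiourea?

A: It stands unchanged on both sides of the arrow, and no bond of it forms or breaks.

B: Methyl on C6, ester group on C8: what are the two lengths at the transition state, then?

A: C8-C4 in the transition state, 2.41 Å, is longer than C6-C1, 2.03 Å.

B: And the bond orders there?

A: A word on terms: the bond orders are Wiberg values, computed with GFN2-xTB. The transition state shows a bond order of 0.44 for C6-C1 at the saddle and a bond order of 0.22 for C8-C4.

B: What about the bonds of the alkene and the cyclopentadiene?

A: The alkene bond has a bond order of 1.40 for C6-C8. Within the cyclopentadiene the saddle point has a bond order of 1.40 for C1-C7, a bond order of 1.40 for C7-C2 and a bond order of 1.51 for C2-C4.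

B: What do the new bonds measure in the product?

A: The computation returns a C6-C1 length of 1.56 Å at the path's product end and a C8-C4 distance of 1.57 Å at the product end.

B: How large is the barrier, and where does the step finish?

A: Both geometries and energies are those of OrbMol v2 (a neural network potential). The potential was trained to match ωB97M-V/def2-TZVPD. Geometries and energies both carry a correction from a small network trained on like steps at the potential's target DFT level. For the energies, gas-phase electronic energy is meant, measured from the minimum on the reactant side; in that minimum the molecules lie together as one complex. The calculation shows a 17.9 kcal/mol barrier. The step as a whole comes out with a -21.8 kcal/mol reaction energy, from start to end of the path, the products lying together as one complex. A single arrangement and conformer of the partners was followed, and a lower one may exist. The drawing leaves out a hydrogen bond from a hydrogen on nitrogen of the aryl cyclohexyl thiourea to a carbonyl oxygen (two bonds from C8), present at all three points. The carbonyl group on the alkene lies under the diene (endo), and the other approach is not told here.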